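Let us begin with what the forecaster could see: the structures, the bonds that change, the level, the medium and what was asked. What it could not see is any number of the calculation. We write what it had on the board: `c1c(Br)cc(c2O[C@H](C([C:1](=O)[O-:7])=Cc12)C(F)(F)F)C.[CH3:6][Br:8]>>FC(F)([C@@H]1Oc2c(C=C1[C:1](=O)[O:7][CH3:6])cc(Br)cc2C)F.[Br-:8]`.

In kind, the step is a halide displacement at carbon by a carboxylate.

The substrate carries a carboxylate group at C1, and O7 bears the negative charge as drawn. In the bromomethane, C6 is the methyl carbon, bonded to Br8. As drawn, O7-C6 forms and C6-Br8 breaks.

The forecaster pictured O7 attacking C6 opposite the bromine. It reasoned that the methyl carbon would offer easy access. It thought the carboxylate somewhat weaker as a nucleophile than a simple alkyl carboxylate, and it expected that to raise the barrier a little. It argued that a real barrier should remain because charge would have to spread from the two oxygens onto a forming bromide. It expected a clearly exothermic step, with bromide as the good leaving group. It reasoned that the transition state should be somewhat early. It expected C6-Br8 to be stretched beyond its length in the reactant, and it expected O7-C6 to remain clearly longer than in the product. It judged that the free energy correction should be small because the two partners would be associated in the reference state.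

Turning to the calculation, the scale is gas-phase free energy (low modes after Grimme, 1 atm and 298 K), from the complex of both partners, where nothing else is named. Behind both geometries and energies stands a neural network potential named OrbMol v2.

Take the bond that breaks. The bromomethane has C6-Br8 measuring 1.97 Å at the reactant end of the path. Beside it we write C6-Br8 at 2.40 Å at the saddle. The forecast of 2.32 Å for C6-Br8 lay 0.08 Å too short.

Now the bond that forms. The ester has O7-C6 measuring 1.43 Å at the path's product end. Next to that we write O7-C6 at 2.01 Å at the saddle point. The forecast of 2.02 Å for O7-C6 was 0.01 Å too long.

We can also ask how far the two bonds have come in that one picture. GFN2-xTB yielded the Wiberg bond orders and the charges. On this measure we read O7-C6 with a bond order of 0.31 at the saddle and C6-Br8 with a bond order of 0.59. Inside the carboxylate group, the same picture has C1-O7 with a bond order of 1.40.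

What remains on the board is the height of the step. The calculation assigns it a 15.7 kcal/mol barrier. The blind forecast of 11.0 kcal/mol for the barrier proved 4.7 kcal/mol too low. The path was followed from one initial conformer. The potential stands in for ωB97M-V/def2-TZVPD.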